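In the reactant, `N#CC[C:2](=[CH2:5])[N-:9][N+:4]#[C:3]c1ccccc1`, C3 carries a phenyl group and C2 carries a methylene group that bears a cyano group; the product is drawn as `N#CC[C:2]1=[N:9][N:4]=[C:3](c2ccccc2)[CH2:5]1`. As drawn, from left to right, this step is a 1,5-electrocyclisation of an N-vinyl nitrile imine.

The reacting atoms lie in one open chain of five: C5, C2, N9, N4 and C3, in that sequence. C5 is a methylene carbon with two hydrogens, and it is doubly bonded to C2. C2 has three partners, namely C5, N9 and the methylene group of the side chain, and it bears no hydrogen. The cyano group stands outside the chain, and its carbon-nitrogen triple bond appears on both sides of the arrow as drawn. N9 bears the formal negative charge and has two neighbours, C2 and N4. N4 bears the formal positive charge and is triply bonded to C3. C3 also has two partners, N4 and a carbon of the phenyl ring, so the ring is attached directly to the end of the chain. The two ends of the chain, C3 and C5, share no bond in the reactant.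

In this step C3-C5 forms and closes the chain into a ring. N9-C2 rises to a double bond. C3-N4 drops to a double bond. C2-C5 drops to a single bond. The product is a neutral five-membered ring with two adjacent nitrogen atoms, in which C5 is a ring methylene joined to both C2 and C3, C3 bears the phenyl group, and C2 bears the side chain with its cyano group.

B3LYP-D3(BJ)/def2-SVP, gas phase, for energies, geometries and harmonic frequencies alike; in this class one molecule passes through the saddle point, and both barriers count from the reactant at its lowest located minimum. Added here is the change in zero-point energy, the energy that a molecule's vibrations keep even at absolute zero. The barrier goes from 18.2 kcal/mol in electronic energy to 17.5 kcal/mol with zero-point energy: by -0.7 kcal/mol. 99 reactions of the class are counted: their median correction is -0.7 kcal/mol, and four of five run from -0.8 kcal/mol to -0.5 kcal/mol. Among these reactions a correction of -0.7 kcal/mol brought the electronic barrier to the one with zero-point energy, within a margin of 0.2 kcal/mol, in at least four cases in five. For this reaction the median correction gives 17.5 kcal/mol, the computed barrier 17.5 kcal/mol: a gap of 0.0 kcal/mol, inside the margin.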